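Start with the groups on the reacting atoms, and read them off the reaction as drawn: `[BH3-:7][NH3+:5].C/[N:1]=[CH:3]/C1OCCO1>>[BH2:7][NH2:5].C[NH:1][CH2:3]C1OCCO1`. As drawn, from left to right, this step is a transfer of two hydrogens from an amine borane to an imine.

What sits at each atom? On the left you have two molecules. In the amine borane, B7 carries three hydrogens, one of them H7, and a formal negative charge. N5, bonded to B7, carries three hydrogens, one of them H5, and a formal positive charge. Nothing else is attached to either atom. In the imine, N1 bears a methyl group and is double-bonded to C3. C3 bears one hydrogen and a five-membered ring with two oxygens, joined through the ring carbon that stands between those oxygens.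

Which atoms take the hydrogens? Follow the labels. H5 starts on N5 and ends on N1: H5-N5 breaks and the new bond H5-N1 forms. H7 starts on B7 and ends on C3: B7-H7 breaks and the new bond H7-C3 forms. In the same step, C3-N1 drops to a single bond. And the ring and the methyl group? Their bonds stand on neither list of changes, and both come through as drawn.

On the right, N1 bears a hydrogen beside its methyl group, and C3 bears two hydrogens. The imine has become an amine. In the other product, B7 and N5 each bear two hydrogens and remain joined to each other, and the drawing carries no formal charges on them.

Electronic energies in the gas phase, barriers from the complex of the two partners; both levels on geometries from B3LYP-D3(BJ)/def2-SVP. From the separated molecules this step's barrier at B3LYP-D3(BJ)/def2-SVP reads 0.5 kcal/mol; they first bind to a complex 15.1 kcal/mol below them, and from that complex the barriers here are counted. The depth of the complex is no sharp number here: in a double-zeta basis close partners borrow each other's basis functions, and that lowers both the complex and the transition state by a few kcal/mol against the separated molecules. This step's barrier reads 15.6 kcal/mol at B3LYP-D3(BJ)/def2-SVP and 20.6 kcal/mol at ωB97M-V/def2-TZVP, a move by +5.0 kcal/mol. Among the 55 steps of its class computed alike the median move is +3.9 kcal/mol; between +2.9 kcal/mol and +5.0 kcal/mol lie eight of ten: this step lies at the upper edge of that span. For a next step of this class computed alike: add the class's median to the barrier at B3LYP-D3(BJ)/def2-SVP and allow for 1.1 kcal/mol: in eight of ten or more of these steps the sum lay that near the barrier at ωB97M-V/def2-TZVP. For this step the sum is 19.5 kcal/mol and the barrier at ωB97M-V/def2-TZVP 20.6 kcal/mol: 1.1 kcal/mol apart, within the allowance; taken as it is, the barrier at B3LYP-D3(BJ)/def2-SVP misses that at ωB97M-V/def2-TZVP by 5.0 kcal/mol; this step is itself among the 55 steps counted.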